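`C[c:7]1o[c:2](C=O)[cH:9][cH:6]1`

The drawing of this step puts a methyl group on C7 and a formyl group on C2: `C[c:7]1o[c:2](C=O)[cH:9][cH:6]1>>C[C:7]12O[C:2]1(C=O)[CH:9]=[CH:6]2`. A class here gathers steps in which the same bonds change; in this step a carbon-carbon bond forms, an aromatic carbon-carbon bond becomes a double bond, two aromatic carbon-carbon bonds become single bonds and two aromatic carbon-oxygen bonds become single bonds; its fellow members are steps that start from one molecule, from a public data set, recomputed here. Membership goes by the changing bonds and by which of them share an atom, not by what else the molecule bears; the largest member has 10 non-hydrogen atoms. The starting molecule is a furan, a five-membered ring of four carbons and one oxygen. C2 and C7 are the two ring carbons bonded to the ring oxygen, and they are the two that carry the substituents. C9 stands next to C2 and C6 next to C7, and each of these two carries one hydrogen. As drawn, the furan has one ring double bond between C2 and C9 and another between C7 and C6, with a single bond between C9 and C6. One new bond, C2-C7, forms across the ring. C2-C9 drops to a single bond, C7-C6 drops to a single bond, and C9-C6 rises to a double bond. The product is a bicycle: a three-membered ring of C2, C7 and the oxygen shares the C2-C7 bond with a four-membered carbon ring of C2, C9, C6 and C7, whose one double bond is C9-C6. C2 now bears the formyl group and C7 the methyl group, and each of these two carbons has four bonds to non-hydrogen atoms. Both barriers are electronic energies in the gas phase, counted from the minimum at the reactant end of the path, on geometries from B3LYP-D3(BJ)/def2-SVP. This step's barrier reads 96.6 kcal/mol at M06-2X/def2-TZVP and 95.3 kcal/mol at ωB97M-V/def2-TZVP, a move by -1.3 kcal/mol. Over 61 steps of the class, computed alike, that change has a median of -1.2 kcal/mol; its middle eight tenths run from -2.0 kcal/mol to -0.6 kcal/mol: this step lies inside that span. Take the barrier at M06-2X/def2-TZVP of a next step computed alike and add the median of its class; the barrier at ωB97M-V/def2-TZVP should lie within 0.8 kcal/mol of that: eight of ten or more of the counted steps lay inside. Left as it stands, this step's 96.6 kcal/mol at M06-2X/def2-TZVP lies 1.3 kcal/mol from its barrier at ωB97M-V/def2-TZVP; once the median is added the distance is 0.1 kcal/mol (the sum: 95.4 kcal/mol): within the allowance. This step is one of the 61 steps counted.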